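`C=[C:8]1[O:2][C:4](=O)[C@@:9]1(C)C(=O)C(F)(F)F`

A methyl group and a trifluoroacetyl group sit on C9 of `C=[C:8]1[O:2][C:4](=O)[C@@:9]1(C)C(=O)C(F)(F)F`, and C9 carries no hydrogen. Its two ring neighbours differ: C4 is the carbonyl carbon of the ester group, and C8 bears an exocyclic methylene end. O2, the ester oxygen, joins C4 to C8 and completes the ring. The drawn ring has four atoms, and three of them are carbon. The trifluoroacetyl group holds a carbonyl carbon of its own, bonded directly to the ring and capped by a trifluoromethyl group. In the reaction C9-C8 breaks and C4-O2 breaks in the same step, and the ring comes apart into two molecules. One is ketene, `C=[C:8]=[O:2]`: O2-C8 rises to a double bond, and C8 now bears the methylene end and O2 alone. The other is the substituted ketene `C[C:9](C(=O)C(F)(F)F)=[C:4]=O`: C9-C4 rises to a double bond, C4 now stands between C9 and its carbonyl oxygen, and C9 bears the methyl and trifluoroacetyl groups on that new double bond. For this reaction's class there is a card (a summary in numbers, counted over reactions of one class), made from 54 reactions that we computed ourselves; as drawn, each is a [2+2] cycloreversion of a 4-alkylidene beta-lactone to two ketenes; these reactions all start from a beta-lactone with no group at position 3 and an exocyclic double bond at position 4 whose outer carbon bears either one group or methyl and a second group, a 4-isopropylidene beta-lactone with one group at position 3, or a 4-methylene beta-lactone with methyl and a second group at position 3. The level is ωB97M-V/def2-TZVP//B3LYP-D3(BJ)/def2-SVP in the gas phase, the energies are electronic, and a barrier counts from the minimum at the reactant end of the path. 49.7 kcal/mol is the card's median barrier, and 45.1 kcal/mol to 54.1 kcal/mol holds eight of ten of its barriers. On its own members, one left out at a time, the card's estimate errs by 2.6 kcal/mol on the mean and stays within two kcal/mol for 52% of them. For this reaction the estimate, the median of the other members, is 49.7 kcal/mol. This reaction's barrier from the calculation itself is 49.0 kcal/mol. Among the card's barriers this one lies inside the span that holds eight of ten. The estimate came out 0.7 kcal/mol too high, a miss smaller than the card's mean error of 2.6 kcal/mol. At the saddle point, for C9-C8 eight of ten of the card's reactions have 1.61 Å to 1.77 Å, the card estimates 1.65 Å, and the calculation gives 1.84 Å; for C4-O2 eight of ten of the card's reactions have 2.32 Å to 2.46 Å, the card estimates 2.42 Å, and the calculation gives 2.20 Å.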